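On the board we have two bonds to make, and they stand in `C[CH:6]=[N+:2]=[N-:7].Fc1cc(F)cc(C[C:5]#[CH:4])c1>>C[C@@H:6]1[N:2]=[N:7][C:5](Cc2cc(F)cc(F)c2)=[CH:4]1`: C6-C4 forms between the diazo carbon and the terminal alkyne carbon, and N7-C5 forms between the terminal nitrogen and the alkyne carbon that carries the methylene group. Two drawn bonds change as well: C6-N2 drops to a single bond, and C4-C5 goes from a triple bond to a double bond. C6 keeps its methyl group and its hydrogen, and C5 keeps the methylene group that leads to the difluorophenyl ring.

As drawn, from left to right, this step is a 1,3-dipolar cycloaddition of a diazo compound to an alkyne.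

The saddle point and the minima on both sides are optimised at B3LYP-D3(BJ)/def2-SVP in gas phase, and every other level we write up here is a single point on those structures. At the saddle point the reacting atoms form a ring of five atoms. So we have some open questions. How high does the saddle point stand over the two separated molecules? What energy lies between the two sides of the step? And by how much does the barrier differ from one level to the next on these same structures? To keep our bookkeeping straight, the level here is B3LYP-D3(BJ)/def2-SVP in the gas phase and the kind of energy electronic energy, save where another is named; a barrier is measured from the separated molecules. The two molecules have to pass a 10.6 kcal/mol barrier in electronic energy above the separated molecules at B3LYP-D3(BJ)/def2-SVP in the gas phase.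

Now we take the other levels by name, one after another. We start with a 12.5 kcal/mol barrier in electronic energy above the separated molecules at B3LYP-D3(BJ)/def2-TZVP//B3LYP-D3(BJ)/def2-SVP in the gas phase. Next on the board comes a 14.8 kcal/mol barrier in electronic energy above the separated molecules at B3LYP/6-31G(d)//B3LYP-D3(BJ)/def2-SVP in the gas phase. The line after that holds a 12.2 kcal/mol barrier in electronic energy above the separated molecules at M06-2X/6-31G(d)//B3LYP-D3(BJ)/def2-SVP in the gas phase. Beside it we write a 13.3 kcal/mol barrier in electronic energy above the separated molecules at M06-2X/6-311+G(d,p)//B3LYP-D3(BJ)/def2-SVP in the gas phase. The final line carries a 14.0 kcal/mol barrier in electronic energy above the separated molecules at ωB97X-D/6-311+G(d,p)//B3LYP-D3(BJ)/def2-SVP in the gas phase.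

Now the two ends of the step, in the same order. The geometry's own level gives a reaction energy of -57.4 kcal/mol in electronic energy between the separate, relaxed molecules of the two sides at B3LYP-D3(BJ)/def2-SVP in the gas phase. We start the other levels with a reaction energy of -52.4 kcal/mol in electronic energy between the separate, relaxed molecules of the two sides at B3LYP-D3(BJ)/def2-TZVP//B3LYP-D3(BJ)/def2-SVP in the gas phase. Then we have a reaction energy of -55.2 kcal/mol in electronic energy between the separate, relaxed molecules of the two sides at B3LYP/6-31G(d)//B3LYP-D3(BJ)/def2-SVP in the gas phase. The next entry is a reaction energy of -62.4 kcal/mol in electronic energy between the separate, relaxed molecules of the two sides at M06-2X/6-31G(d)//B3LYP-D3(BJ)/def2-SVP in the gas phase. Beside it stands a reaction energy of -57.4 kcal/mol in electronic energy between the separate, relaxed molecules of the two sides at M06-2X/6-311+G(d,p)//B3LYP-D3(BJ)/def2-SVP in the gas phase. The final entry is a reaction energy of -60.5 kcal/mol in electronic energy between the separate, relaxed molecules of the two sides at ωB97X-D/6-311+G(d,p)//B3LYP-D3(BJ)/def2-SVP in the gas phase.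

Let us now set each barrier against the one from the geometry's own level, line by line. Going from B3LYP-D3(BJ)/def2-SVP to B3LYP-D3(BJ)/def2-TZVP//B3LYP-D3(BJ)/def2-SVP, in electronic energy in the gas phase, raises the barrier, counted from the separated molecules, by 1.9 kcal/mol. On the next line, going from B3LYP-D3(BJ)/def2-SVP to B3LYP/6-31G(d)//B3LYP-D3(BJ)/def2-SVP, in electronic energy in the gas phase, raises the barrier, counted from the separated molecules, by 4.2 kcal/mol. Then, going from B3LYP-D3(BJ)/def2-SVP to M06-2X/6-31G(d)//B3LYP-D3(BJ)/def2-SVP, in electronic energy in the gas phase, raises the barrier, counted from the separated molecules, by 1.6 kcal/mol. On the line beside it, going from B3LYP-D3(BJ)/def2-SVP to M06-2X/6-311+G(d,p)//B3LYP-D3(BJ)/def2-SVP, in electronic energy in the gas phase, raises the barrier, counted from the separated molecules, by 2.7 kcal/mol. And on the final line, going from B3LYP-D3(BJ)/def2-SVP to ωB97X-D/6-311+G(d,p)//B3LYP-D3(BJ)/def2-SVP, in electronic energy in the gas phase, raises the barrier, counted from the separated molecules, by 3.4 kcal/mol.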